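`[H]/[N:3]=[N:8]\C.C[CH2:6][NH:4]O`

Two bonds have to be made and one has to be broken. C6-N3 forms, N4-N8 forms, and C6-N4 breaks. The double bond N8-N3 drops to a single bond in the drawn product. Nothing beyond this list can be taken on trust, so it is worth reading the structures slowly.

The partners are `[H]/[N:3]=[N:8]\C` and `C[CH2:6][NH:4]O`, and the whole change is `[H]/[N:3]=[N:8]\C.C[CH2:6][NH:4]O>>C[N:8]([NH:3][CH2:6]C)[NH:4]O`. In the hydroxylamine, N4 carries a hydroxyl group, a hydrogen and the ethyl group through its methylene carbon C6. In the other partner, N8 carries a methyl group and N3 carries a hydrogen. In the product `C[N:8]([NH:3][CH2:6]C)[NH:4]O`, N8 is bonded to N4 and to N3, and the ethyl group stands on N3. The ethyl carbon C6 has therefore changed its nitrogen, and the two nitrogens of the former double bond now lie between C6 and N4. The reacting atoms N3, N8, N4 and C6 form a ring of four atoms at the transition state.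

What has to be known? Do the three bonds change in one stage or in several? Which of them moves when? Where on the path does the transition state lie, and how high is it?

Any word on how far a bond has come needs a yardstick: bond orders are Wiberg bond orders in the IAO basis. Any energy needs a convention too: the level is B3LYP-D3(BJ)/def2-SVP in the gas phase and the energies are given in electronic energy, unless something else is named; a barrier is counted from the complex of the two partners.

On the number of stages, the path has a single stage.

Now to the reactant end of the path. The things to look at there are the gap between the two nitrogens N4 and N8, the distance from C6 to N3, and the state of the bond that holds the ethyl group. In the calculation, 1% into the stretch of the path in which the bonds change, the electronic energy at B3LYP-D3(BJ)/def2-SVP in the gas phase stands at 25.1 kcal/mol above the complex of the two partners; C6-N3 is 2.83 Å long (bond order 0.00), N4-N8 is 2.10 Å long (0.14), C6-N4 is 1.47 Å long (0.99).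

Which bond sets the sequence? As for the nitrogen-nitrogen bond and the new bond to carbon, along the path C6-N3 lags behind N4-N8. For the bond that must break, along the path C6-N4 lags behind N4-N8.

Where does the top of the path lie? The computed answer is that the transition state comes at 66% of the stretch of the path in which the bonds change. How high is it? The optimised saddle point gives a barrier in electronic energy above the complex of the two partners at B3LYP-D3(BJ)/def2-SVP in the gas phase that comes to 87.4 kcal/mol. Is that figure an artefact of one functional? A second treatment on the same geometry yields a barrier in electronic energy above the complex of the two partners at ωB97M-V/def2-TZVP//B3LYP-D3(BJ)/def2-SVP in the gas phase that comes to 91.0 kcal/mol.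

What remains is the product end. The question there is where the ethyl carbon C6 stands between its two nitrogens, and what the energy is at that place. Close to the end, 98% into the stretch of the path in which the bonds change, the electronic energy at B3LYP-D3(BJ)/def2-SVP in the gas phase stands at 54.1 kcal/mol above the complex of the two partners; C6-N3 is 1.86 Å long (bond order 0.87), N4-N8 is 1.40 Å long (1.01), C6-N4 is 2.37 Å long (0.05).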